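`C[CH:4]=[N+:3]=[N-:5].C[Si](C)(C)OC[C:9]#[CH:6]`

Look at the ring of five atoms in which the bonds change, C4, N3, N5, C6 and C9, and find them in the reaction as drawn: `C[CH:4]=[N+:3]=[N-:5].C[Si](C)(C)OC[C:9]#[CH:6]>>C[Si](C)(C)OC[C:9]1=[CH:6][N:5]=[N:3][C@@H:4]1C`. The step drawn here, read from left to right, is a 1,3-dipolar cycloaddition of a diazo compound to an alkyne. C4 carries the methyl group, C6 carries only a hydrogen, and C9 carries the methylene group of the silyl ether. Two bonds form, C4-C9 and N5-C6. C4-N3 drops to a single bond, and the triple bond C9-C6 ends as a double bond in the new ring.

How high is this step? You have one saddle point, so what number do you quote for it? Which kind of energy do you count in, and from which starting point?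

Start with one convention: unless the sentence names something else, read every energy as electronic energy at ωB97M-V/def2-TZVP on geometries from B3LYP-D3(BJ)/def2-SVP in the gas phase and every barrier as measured from the separated molecules. On that footing the calculation gives a barrier of 13.3 kcal/mol at ωB97M-V/def2-TZVP//B3LYP-D3(BJ)/def2-SVP in the gas phase, in electronic energy, above the separated molecules.

Now walk through the kinds of energy. What happens with zero-point energy? The saddle point stands at a barrier of 14.9 kcal/mol at ωB97M-V/def2-TZVP//B3LYP-D3(BJ)/def2-SVP in the gas phase, in electronic energy with zero-point energy, above the separated molecules. The enthalpy of activation is the heat taken up at constant pressure in going from the reactants to the transition state. Here you get a barrier of 14.1 kcal/mol at ωB97M-V/def2-TZVP//B3LYP-D3(BJ)/def2-SVP in the gas phase, in enthalpy, above the separated molecules. And free energy? The computed climb is a barrier of 28.2 kcal/mol at ωB97M-V/def2-TZVP//B3LYP-D3(BJ)/def2-SVP in the gas phase, in free energy (harmonic, 1 atm), above the separated molecules. What about the low modes? Their treatment yields a barrier of 28.6 kcal/mol at ωB97M-V/def2-TZVP//B3LYP-D3(BJ)/def2-SVP in the gas phase, in free energy (low modes after Grimme, 1 atm), above the separated molecules. Last, the standard state. With harmonic modes you find a barrier of 26.3 kcal/mol at ωB97M-V/def2-TZVP//B3LYP-D3(BJ)/def2-SVP in the gas phase, in free energy (harmonic, 1 M), above the separated molecules. With the other treatment of the low modes you arrive at a barrier of 26.7 kcal/mol at ωB97M-V/def2-TZVP//B3LYP-D3(BJ)/def2-SVP in the gas phase, in free energy (low modes after Grimme, 1 M), above the separated molecules.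

So far every count has begun at the separated molecules. But the two partners also form a complex, a minimum of its own at the reactant end of the path. Where does a count from that minimum land? The calculation puts it at a barrier of 17.9 kcal/mol at ωB97M-V/def2-TZVP//B3LYP-D3(BJ)/def2-SVP in the gas phase, in electronic energy, above the complex of the two partners. In free energy, the same starting point yields a barrier of 20.2 kcal/mol at ωB97M-V/def2-TZVP//B3LYP-D3(BJ)/def2-SVP in the gas phase, in free energy (low modes after Grimme, 1 M), above the complex of the two partners. How far apart do the two zeros lie? Counted from the complex of the two partners the barrier in electronic energy at B3LYP-D3(BJ)/def2-SVP in the gas phase is 7.1 kcal/mol higher than counted from the separated molecules. One caution: in a basis of this size each partner borrows the other's basis functions once the two are close, which lowers the complex and the transition state by a few kcal/mol against the separated molecules (basis-set superposition).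

Where does the step lead? The path ends with a -55.3 kcal/mol reaction energy at ωB97M-V/def2-TZVP//B3LYP-D3(BJ)/def2-SVP in the gas phase, in electronic energy, between the minima at the two ends of the path. The geometry level shows a -51.1 kcal/mol reaction energy at B3LYP-D3(BJ)/def2-SVP in the gas phase, in electronic energy, between the minima at the two ends of the path.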